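`C[CH2:5][OH:6].FC(F)(F)[C:2](C1CC1)=[O:9]`

I start with what sits where. C5 carries a methyl group, O6 and H5, and O6 carries H6. C2 carries a trifluoromethyl group, a cyclopropyl ring and O9, and it is double-bonded to O9. Now the whole step as drawn: `C[CH2:5][OH:6].FC(F)(F)[C:2](C1CC1)=[O:9]>>C[CH:5]=[O:6].FC(F)(F)[C@H:2](C1CC1)[OH:9]`. Two bonds break: H5-C5 and O6-H6. Two bonds form: H5-C2 and H6-O9. C5-O6 rises to a double bond. C2-O9 drops to a single bond. As drawn, from left to right, this step is an uncatalysed transfer of two hydrogens from an alcohol to a carbonyl group.

What would one expect from these structures alone? The forecaster reasoned that the trifluoromethyl group would pull electron density from C2. It reasoned that C2 would then be a willing acceptor for H5. The forecaster argued that the barrier would come from bonds to hydrogen changing at once with no catalyst to polarise the carbonyl group. The forecaster expected H5-C5 to lengthen before O6-H6 because the transfer of H5 would carry the charge reorganisation. It reasoned that H6 would stay largely on O6 at the transition state and slide to O9 only once negative charge had built up there. One transition state should then hold two recognisable stages, with H5 crossing and then H6. The forecaster judged that the transition state would sit centrally.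

Now I need the calculation. Energies are given in electronic energy at B3LYP-D3(BJ)/def2-SVP in the gas phase and a barrier is counted from the complex of the two partners, unless something else is named. Bond orders are Wiberg bond orders in the IAO basis.

I watch H5 and H6. In the calculation, the point at 4% of the stretch of the path in which the bonds change has an electronic energy at B3LYP-D3(BJ)/def2-SVP in the gas phase of 11.1 kcal/mol above the complex of the two partners, with 1.91 Å for H5-C2 (bond order 0.05), 1.71 Å for H6-O9 (0.09), 1.11 Å for H5-C5 (0.88), 0.97 Å for O6-H6 (0.78). I keep to the same four bonds: H5-C2, H6-O9, H5-C5 and O6-H6. The point at 55% of that stretch has an energy of 28.7 kcal/mol, with 1.33 Å for H5-C2 (bond order 0.47), 1.23 Å for H6-O9 (0.40), 1.36 Å for H5-C5 (0.44), 1.16 Å for O6-H6 (0.47). The path goes on beyond the point at 55% of that stretch: the energy there is still 32.9 kcal/mol above the minimum at the product end of the path. The calculation puts the whole step at a reaction energy that comes to -4.2 kcal/mol between the minima at the two ends of the path, in electronic energy at B3LYP-D3(BJ)/def2-SVP in the gas phase.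

Where does the transition state lie? The blind forecast that the transition state would be central holds: at the transition state the four forming and breaking bonds stand, on average, at 50% of their change in bond order; under 40% counts as early and over 60% as late, so it is central; the per cent of the stretch measures something else, the place on the way.

Do the four bonds change together or one after the other? H5-C2, H6-O9, H5-C5 and O6-H6 are about equally far along at the transition state. I check H5-C5 and O6-H6 separately. H5-C5 is half changed at 54% of the stretch of the path in which the bonds change, and O6-H6 is half changed at 56% of that stretch. The blind forecast that H5-C5 would change before O6-H6 along the path stays open: the calculation does not settle it.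

That leaves the shape of the path. The forecast that the path would run in two stages does not hold: the path has a single stage.

How high is the top of the climb? One answer is a barrier that comes to 33.0 kcal/mol above the complex of the two partners, in electronic energy at ωB97M-V/def2-TZVP//B3LYP-D3(BJ)/def2-SVP in the gas phase. Beside it stands a barrier that comes to 28.7 kcal/mol above the complex of the two partners, in electronic energy at B3LYP-D3(BJ)/def2-SVP in the gas phase. The blind forecast of 36.0 kcal/mol for the barrier in electronic energy above the complex of the two partners at B3LYP-D3(BJ)/def2-SVP in the gas phase lies 7.3 kcal/mol over the calculated value.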